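Bonds to make and break, read straight off the labels in `CC[C:7](/[CH:1]=[N:2]/c1ccccc1Cl)=[N+:4]=[N-:9]>>CC[c:7]1[cH:1][n:2](-c2ccccc2Cl)[n:9][n:4]1`. As drawn, from left to right, this step is a ring closure of an alpha-diazoimine to a 1,2,3-triazole.

Left side: one open-chain molecule. C7 carries an ethyl group and the diazo unit. C7 is double-bonded to N4 and N4 is double-bonded to N9, with a formal plus on N4 and a formal minus on N9, the end atom. C7 is also joined by a single bond to C1, a carbon bearing one hydrogen, and C1 is double-bonded to N2, the imine nitrogen, which bears an ortho-chlorophenyl group. Right side: one molecule again, a triazole, with a five-membered ring of two carbons and three nitrogens and no formal charges anywhere. The one new bond is N2-N9: the imine nitrogen bonds to the end atom of the diazo unit, and that link closes the ring. No connection of the open chain breaks. Among the old links, what changes is where the double bonds are drawn. N2-C1 drops to a single bond. C1-C7 rises to a double bond. The bond from the ethyl-bearing carbon to the inner diazo nitrogen is drawn single on the right.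

The geometries, the harmonic frequencies and the energies all come from one level, B3LYP-D3(BJ)/def2-SVP in the gas phase; both reaction energies are differences between the minima at the two ends of the path, product side less reactant side; in this class one molecule becomes another; 298.15 K, every species an ideal gas at 1 atm; the entropy term means minus the temperature times the entropy of the product side less that of the reactant side, so lost entropy shows as a plus. The electronic reaction energy of this step, -19.4 kcal/mol, becomes -16.0 kcal/mol in free energy: the correction amounts to +3.4 kcal/mol. This correction is made of +1.2 kcal/mol in zero-point energy and thermal enthalpy and +2.2 kcal/mol in the entropy term. Leaving the class aside and counting all 676 computed steps in which one molecule becomes another, none larger than 25 non-hydrogen atoms, the correction has a median of +0.7 kcal/mol, and four in five lie between -1.7 kcal/mol and +3.7 kcal/mol; a step of an unknown class can go by the rule by the count of molecules: its electronic reaction energy alone, with a margin of 3.7 kcal/mol. Narrowed to this class (39 counted steps) the median correction is +3.4 kcal/mol and four in five fall between +2.9 kcal/mol and +3.9 kcal/mol; the step told here stands inside that range. The class's own rule puts the reaction energy in free energy of a further step of the class at its electronic reaction energy plus 3.4 kcal/mol, margin 0.5 kcal/mol, that range's farthest reach from its median, which covers at least four in five of the counted steps; both margins are on the correction between the two kinds of energy, neither on the level's own error. This step by the count of molecules: -19.4 kcal/mol unchanged, against -16.0 kcal/mol from the calculation, a gap of 3.4 kcal/mol, inside the count's margin of 3.7 kcal/mol. With the class's median, -19.4 kcal/mol plus 3.4 kcal/mol, the estimate for this step, -16.0 kcal/mol, meets the computed value to the tenth; on this step the class's rule is the closer of the two.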